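`C1=C[CH2:8][O:3]CCC1`

Start with the reacting carbon: C8 is a methylene in a seven-membered ring of six carbons and one oxygen, and it carries H8a and H8b. One ring neighbour of C8 is O3, the other a carbon of the ring's only double bond. O3 is an uncharged ether oxygen with a ring methylene on its other side. The reaction as drawn is `C1=C[CH2:8][O:3]CCC1>>C1=C[C-:8]=[O+:3]CCC1.[H][H]`. The bonds that change in this step: a hydrogen-hydrogen bond forms, two carbon-hydrogen bonds break and a carbon-oxygen single bond becomes a double bond; the members of its class, steps that start from one molecule, drawn from two public data sets and recomputed here, share this pattern. The class takes in which changing bonds share an atom and leaves out all else in a structure; in size the members go up to 8 non-hydrogen atoms. One molecule enters this step and two leave it: a ring and a hydrogen molecule. Both hydrogens of the new molecule come from the same carbon, so H8a and H8b start out two bonds apart, joined through C8 alone. In the product ring, O3-C8 rises to a double bond. C8 now bears no hydrogen and a formal negative charge, while O3 bears a formal positive charge. The two formal charges sit on bonded atoms and cancel, so the product ring has no net charge. At the saddle point, three of the four named atoms form a ring, and the other labelled atom lies outside it. Measured from the minimum at the reactant end of the path, the two barriers share one level, B3LYP-D3(BJ)/def2-SVP in the gas phase, which also gave geometries and harmonic frequencies; in this class one molecule passes through the saddle point. Vibrations keep half a quantum each even at absolute zero: the zero-point energy; its change on the way to the saddle point goes into the barrier. In electronic energy the barrier is 85.6 kcal/mol, with zero-point energy 78.4 kcal/mol: this step's correction comes to -7.2 kcal/mol. Counted over 64 of the class's steps, the correction has a median of -6.6 kcal/mol; the middle four fifths reach from -7.0 kcal/mol to -6.3 kcal/mol; the step told here lies under that range. The rule to carry over: electronic barrier less 6.6 kcal/mol gives the barrier with zero-point energy, within 0.4 kcal/mol for at least four in five counted steps. Here: 79.0 kcal/mol with the median correction, 78.4 kcal/mol by the calculation: 0.6 kcal/mol apart, outside the margin. With the geometries unchanged, a better level, ωB97M-V/def2-TZVP, gives this step an electronic barrier of 92.8 kcal/mol.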